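One step for these notes: `c1c(F)cc(cc1)C[C@@]1([N:6](CCC[CH2:8][Br:9])Cc2cnc3n(c12)nc(CO)c3-c1ccc(nc1)C(F)(F)F)C(OC)=O>>O(C)C([C@]1(Cc2cc(F)ccc2)c2c(C[N+:6]31CCC[CH2:8]3)cnc1c(-c3ccc(C(F)(F)F)nc3)c(nn21)CO)=O.[Br-:9]`. The forecaster reasoned that the step would separate charge, turning two neutral groups into a cation and an anion. What happens here is a displacement of bromide by an amine of the same chain, which closes a ring. It expected a late transition state. It thought the barrier would be paid largely through the attraction between the leaving bromide and the growing cation.

Several things should push the barrier up. The fully substituted carbon next to N6 should shield its lone pair. The forecaster reasoned that the ester group and the electron-poor fused ring system would also make N6 a weaker nucleophile. The tether should keep nitrogen, carbon and bromine from lining up perfectly, at some cost in energy.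

Other things should pull the barrier down. Bromide should be a good leaving group. The forecaster thought the large polarisable framework could stabilise the separating charge. It assumed that only a few rotors would freeze, so that the free energy barrier would sit close to the electronic one. The forecaster concluded that these effects would net out to one figure for the barrier.

The lengths were meant to come from the same late picture. With charge separation advanced, C8-Br9 should be clearly stretched at the saddle point. N6-C8 should be fairly well formed there and should remain longer than the final bond.

Now the calculation. Both geometries and energies were obtained with OrbMol v2 (a neural network potential). The zero is the path's first minimum, with gas-phase free energy (low modes after Grimme, 1 atm and 298 K), unless noted.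

The closure comes in at a 32.5 kcal/mol barrier. The blind forecast of 25.0 kcal/mol for the barrier lay 7.5 kcal/mol too low. For the step as a whole, the calculation finds a reaction energy of 9.3 kcal/mol, between the two end minima, the products staying together as an ion pair. The path was followed from a single starting conformer.

Next, the bond to bromine. Wiberg bond orders stem from GFN2-xTB. The reactant has C8-Br9 measuring 1.95 Å in the path's first minimum. The computed saddle point has a bond order of 0.51 for C8-Br9 in the transition state and C8-Br9 measuring 2.57 Å at the saddle. The guess of 2.60 Å for C8-Br9 turned out 0.03 Å too long.

On the nitrogen side, the product has N6-C8 of length 1.52 Å at the path's product end. The saddle point has a bond order of 0.37 for N6-C8 at the transition state, with N6-C8 of length 1.95 Å at the transition state. The guess of 2.05 Å for N6-C8 was 0.10 Å too long. The potential was fitted to ωB97M-V in def2-TZVPD. The uphill reaction energy belongs to the gas phase. A polar solvent stabilises the ammonium and bromide ions, and there such a ring closure runs downhill.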